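Look at the two carbons at the centre of this chain and at what each one carries: `CN=[C:1]=[C:5]([NH2:4])[CH3:6]>>C/N=[C:1](/[C-:5]=[NH2+:4])[CH3:6]`. The class of this step gathers steps that start from one molecule, drawn from a public data set and recomputed at one level, in each of which, as here, a carbon-carbon bond forms, a carbon-carbon bond breaks, a carbon-nitrogen single bond becomes a double bond and a carbon-carbon double bond becomes a single bond. Of a structure only the changing bonds, and which of them have an atom in common, decide on membership; 10 non-hydrogen atoms is the largest member's size. What do you find at C5 in the reactant? Three partners: the amino group through N4, the methyl group C6, and C1 through a double bond. And at C1? Two double bonds, one to C5 and one to a nitrogen that bears a methyl group of its own. Which atom do you watch? Watch C6, the carbon of the methyl group on C5. C6-C5 breaks and C6-C1 forms, all within one molecule. In the same step C5-N4 rises to a double bond, and C5-C1 drops to a single bond. At the saddle point C1, C5 and C6 form a ring of three atoms, and N4 lies outside it. What is new in the product? C1 now bears the methyl group C6, and C5 has C1 and N4 as its two partners. The reactant is drawn with no formal charge; the product is drawn with two opposite ones on neighbouring atoms, negative on C5 and positive on N4, which bears two hydrogens. The two barriers are taken from the minimum at the reactant end of the path; one level serves throughout, B3LYP-D3(BJ)/def2-SVP in the gas phase, for geometries and harmonic frequencies too; in this class one molecule passes through the saddle point. At absolute zero the vibrations still hold energy, the zero-point energy; its change up to the saddle point corrects the electronic barrier. This step has an electronic barrier of 53.8 kcal/mol; with zero-point energy it stands at 51.7 kcal/mol: a correction of -2.1 kcal/mol. 110 of this class's steps give a median correction of -2.0 kcal/mol; their middle four fifths span -2.6 kcal/mol to -1.6 kcal/mol; the step told here lies inside that range. With only the electronic barrier of a further step in hand: take off 2.0 kcal/mol, keep 0.6 kcal/mol as margin; at least four of five counted steps lay inside. Checked on this step itself: 51.8 kcal/mol from the rule, 51.7 kcal/mol from the calculation, a distance of 0.1 kcal/mol, inside the margin.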